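On seeing `C/[CH:9]=[N:1]\[NH:3][CH2:8][OH:6]` and `[CH2-:8]/[NH+:3]=[N:1]\[C@H:9](C)[OH:6]` side by side, the forecaster thought of a hydroxyl group that wanders from one carbon to another across the two nitrogens. That much can be read off the drawing: O6 sits on the methylene carbon C8, which hangs on N3, and the carbon C9 at the other end is doubly bonded to N1. C8-O6 breaks and C9-O6 forms, and the reacting atoms make a ring of five at the saddle point. In the product as drawn, N3 bears a positive formal charge and C8 a negative one.

What did the forecaster make of that product? The forecaster judged it poorly stabilised, since the negative carbon would have only the neighbouring positive nitrogen to pair with. It reasoned that the step should therefore cost energy, and that the transition state should lie late. The forecaster argued that a shift of this sort would be orbital-forbidden as a single event (a mistake, since with the N3 lone pair taking part it is thermally allowed), and that a hydroxyl oxygen should migrate poorly. From both it expected a high barrier. For the geometry it expected the bond to C8 to be mostly gone, and it expected the new bond to C9 to be long as well but the shorter of the two.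

What has to be known first is where the oxygen stands at the saddle point. The starting value is C8-O6 at 1.41 Å at the reactant end of the path. The optimised saddle point has C8-O6 at 1.94 Å at the transition state. On that distance, the forecast of 2.25 Å for C8-O6 was 0.31 Å too long. The other contact of the oxygen comes next, and the calculation finds C9-O6 at 1.73 Å. The forecast of 1.95 Å for C9-O6 was 0.22 Å too long.

Lengths alone do not say how much bonding is left. A convention is needed before that can be asked: charges are IAO charges and bond orders are Wiberg bond orders in the IAO basis, at B3LYP-D3(BJ)/def2-SVP. The oxygen then shows a C9-O6 bond order of 0.57 at the transition state and a C8-O6 bond order of 0.42. How far along is each change? By this count C9-O6 has made 60% of its change in bond order, and C8-O6 has made 58% of its change in bond order. As to where the saddle point lies on the path, the blind forecast that the transition state would be late does not hold: this is a central transition state.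

There remains the height, and a height needs a reference: the level is ωB97M-V/def2-TZVP//B3LYP-D3(BJ)/def2-SVP in the gas phase and the energies are given in electronic energy, unless something else is named; a barrier is counted from the minimum at the reactant end of the path. The two ends of the path are separated by a 26.3 kcal/mol reaction energy in electronic energy between the minima at the two ends of the path at ωB97M-V/def2-TZVP//B3LYP-D3(BJ)/def2-SVP in the gas phase. The climb itself is a barrier in electronic energy above the minimum at the reactant end of the path at ωB97M-V/def2-TZVP//B3LYP-D3(BJ)/def2-SVP in the gas phase that comes to 62.1 kcal/mol. Against this figure, the blind forecast of 55.0 kcal/mol for the barrier in electronic energy above the minimum at the reactant end of the path at ωB97M-V/def2-TZVP//B3LYP-D3(BJ)/def2-SVP in the gas phase was 7.1 kcal/mol too low.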